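Notes to self on one ring fragmentation, starting from the drawing. The reactant `C=[C:9]1[O:6][C:4](=O)C[N:1]1O` is a five-membered ring. Going round it: N1, then C9, then O6, then C4, then an unlabelled methylene carbon that leads back to N1. N1 carries a hydroxyl group outside the ring. C9 carries an exocyclic methylene group through a double bond and sits between N1 and O6. C4 is a carbonyl carbon, bonded to O6 on one side and to the ring methylene on the other.

The products are `O=[C:4]1C[N:1]1O` and `C=[C:9]=[O:6]`. Reading the labels across the arrow: C9 and O6 leave as one fragment, keeping the exocyclic methylene group on C9. For that, N1-C9 breaks and C4-O6 breaks. The leftover atoms N1, the methylene carbon and C4 are then joined up by a new bond, N1-C4 forms, and the result is a three-membered ring that still has its carbonyl oxygen on C4 and the hydroxyl group on N1. In the departing fragment C9-O6 rises to a double bond. At the saddle point the reacting atoms N1, C4, O6 and C9 form a ring of four atoms.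

Questions I want answered. How high is the barrier for swapping these bonds in a single step? How does the energy of the two products compare with that of the reactant? And how does the barrier differ when other levels are evaluated on the same optimised structures?

Convention for the energies: what follows is electronic energy at B3LYP-D3(BJ)/def2-SVP in the gas phase wherever nothing else is named, with each barrier counted from the minimum at the reactant end of the path. For the climb, the calculation finds a barrier in electronic energy above the minimum at the reactant end of the path at B3LYP-D3(BJ)/def2-SVP in the gas phase that comes to 70.4 kcal/mol. The product side of the path comes with a reaction energy of 53.0 kcal/mol in electronic energy between the minima at the two ends of the path at B3LYP-D3(BJ)/def2-SVP in the gas phase.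

Now the other levels, one after another, as single points. The next level on the same structures yields a barrier in electronic energy above the minimum at the reactant end of the path at M06-2X/def2-TZVP//B3LYP-D3(BJ)/def2-SVP in the gas phase that comes to 72.1 kcal/mol. As for the shift, in electronic energy in the gas phase, the change from B3LYP-D3(BJ)/def2-SVP to M06-2X/def2-TZVP//B3LYP-D3(BJ)/def2-SVP raises the barrier, counted from the minimum at the reactant end of the path, by 1.7 kcal/mol. Its product side has a reaction energy of 53.3 kcal/mol in electronic energy between the minima at the two ends of the path at M06-2X/def2-TZVP//B3LYP-D3(BJ)/def2-SVP in the gas phase.

The third level returns a barrier in electronic energy above the minimum at the reactant end of the path at ωB97M-V/def2-TZVP//B3LYP-D3(BJ)/def2-SVP in the gas phase that comes to 71.8 kcal/mol. Here in electronic energy in the gas phase, the change from B3LYP-D3(BJ)/def2-SVP to ωB97M-V/def2-TZVP//B3LYP-D3(BJ)/def2-SVP raises the barrier, counted from the minimum at the reactant end of the path, by 1.4 kcal/mol. For the products this level has a reaction energy of 53.4 kcal/mol in electronic energy between the minima at the two ends of the path at ωB97M-V/def2-TZVP//B3LYP-D3(BJ)/def2-SVP in the gas phase.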